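`CCC/[C:8](C)=[S+:3]/[O-:5].c1cncc([C:7]#[CH:1])c1>>CCC[C@:8]1(C)[S:3][O:5][CH:1]=[C:7]1c1cccnc1`

`CCC/[C:8](C)=[S+:3]/[O-:5].CC(C)[C:7]#[CH:1]>>CCC[C@@:8]1(C)[S:3][O:5][CH:1]=[C:7]1C(C)C`

One class holds both reactions shown: taken from left to right as drawn, either one is a 1,3-dipolar cycloaddition of a sulfine (a thiocarbonyl oxide) to an alkyne.

Both reactions have the same sulfine on the left-hand side: C8 bears a methyl and a propyl group and is doubly bonded to S3, and S3 carries O5, with the formal positive charge on S3 and the formal negative charge on O5. Its partner in each case is a terminal alkyne, in which C7 is triply bonded to C1 and C1 bears a hydrogen. The right-hand side of each reaction is a single neutral molecule with a ring of five atoms, running C8, S3, O5, C1, C7 and back to C8. C8-C7 and O5-C1 are the new bonds. C8-S3 drops to a single bond, C7-C1 drops to a double bond, and the formal charges on S3 and O5 are gone. The one group that is changed is the substituent on C7: a 3-pyridyl group, joined through a ring carbon, in the 3-pyridyl member, and an isopropyl group, joined through its central carbon, in the isopropyl member. This group sits directly on an atom whose bonds change. On the left-hand side that atom is the inner alkyne carbon; on the right-hand side it is the ring atom bonded to both C8 and C1.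

One definition serves both members: right-hand side less left-hand side, taken between the separate, relaxed molecules of the two sides; reaction energies are ranked with their signs, the more negative being the lower, and not ranked at 1.0 kcal/mol or less apart; the reaction energies compared are electronic ones, for the gas phase; the structures of reactants and products were optimised once, at B3LYP-D3(BJ)/def2-SVP, and both levels use them.

At B3LYP-D3(BJ)/def2-SVP the reaction energy of the 3-pyridyl member is -57.8 kcal/mol and that of the isopropyl member -56.7 kcal/mol; the two differ by 1.1 kcal/mol, with the 3-pyridyl member the lower.

Taken at ωB97M-V/def2-TZVP, the reaction energy is -46.4 kcal/mol in the 3-pyridyl member's case and -45.3 kcal/mol in the isopropyl member's; the two differ by 1.1 kcal/mol, with the 3-pyridyl member the lower.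

On paper, the isopropyl member's reaction forwards and the 3-pyridyl member's backwards add up to an exchange, whose energy is the isopropyl member's reaction energy less the 3-pyridyl member's.

As the level changes, the 3-pyridyl member's reaction energy shifts by +11.4 kcal/mol, the isopropyl member's by +11.4 kcal/mol; the difference is +1.1 kcal/mol both times: unchanged to the tenth.

Within the class (566 counted pairs from 461 reactions), this change of level shifts a reaction energy by 11.6 kcal/mol and the difference within a pair by 0.6 kcal/mol, median sizes; in eight pairs out of ten the difference changes by at most 1.8 kcal/mol; for the 435 pairs that can be ranked at B3LYP-D3(BJ)/def2-SVP, the ranking at ωB97M-V/def2-TZVP is the same in 374, reversed in none and too close to call in 61; that count includes this pair.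

In the case of one more pair from this class, take the difference at ωB97M-V/def2-TZVP to be its value at B3LYP-D3(BJ)/def2-SVP: within 1.8 kcal/mol of that value eight times out of ten; in 374 of the 435 ranked pairs the lower member stays the same; the 0.6 kcal/mol of a difference compares with 11.6 kcal/mol for a reaction energy on its own: at least double; what is measured is the change of level, not the error of either level.

The rule holds exactly here: the difference is the same to the tenth at both settings; the ranking is the same both times: the 3-pyridyl member lies lower at B3LYP-D3(BJ)/def2-SVP and at ωB97M-V/def2-TZVP.

How often such an estimate holds was counted on some computed cases of the class; for further cases it may hold less often.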